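`C[C@H:8]1[CH:1]=[C:3]([N+](=O)[O-])[O:9]1>>C/[CH:8]=[CH:1]/[C:3]([N+](=O)[O-])=[O:9]`

`C[Si](C)(C)C[C:3]1=[CH:1][C@H:8](C)[O:9]1>>C[Si](C)(C)C[C:3](/[CH:1]=[CH:8]/C)=[O:9]`

As drawn, from left to right, either reaction is a four-electron ring opening of a 2H-oxete.

The single change between the two structures is the group on C3: a nitro group, bonded through its nitrogen, in the nitro member, and a (trimethylsilyl)methyl group, bonded through its methylene carbon, in the (trimethylsilyl)methyl member. Each reactant holds a four-membered ring of three carbons and one oxygen, with one carbon-carbon double bond in the ring. O9 links C3 to C8, C3 is double-bonded to C1, and C8 carries a methyl group and a hydrogen atom. In both members, as drawn, O9-C8 breaks and the ring opens. O9-C3 rises to a double bond, C1-C8 rises to a double bond, and C3-C1 drops to a single bond. The varied group stands on an atom that is no end of the breaking bond: C3 is next to O9, one end of it, and two of the bonds that change order meet at C3. Each product is an open chain: C3 is now a carbonyl carbon bearing O9, and C1-C8 is a trans double bond with the methyl group on C8. In the nitro member the product carries the nitro group on that carbonyl carbon; in the (trimethylsilyl)methyl member the product is a ketone with the methylene carbon of the group on C3.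

The two barriers have the same kind of zero: the reactant at its lowest located minimum; two barriers that lie 1.0 kcal/mol or less apart count as too close to call; one set of geometries, from B3LYP-D3(BJ)/def2-SVP, serves both levels; every barrier below is an electronic energy in the gas phase. The nitro member's barrier stands at 19.9 kcal/mol and the (trimethylsilyl)methyl member's at 22.3 kcal/mol at B3LYP-D3(BJ)/def2-SVP; the gap is 2.4 kcal/mol, and the lower barrier is the nitro member's. The nitro member comes to a barrier of 22.7 kcal/mol at ωB97M-V/def2-TZVP, the (trimethylsilyl)methyl member to one of 25.0 kcal/mol; the nitro member's is the lower by 2.3 kcal/mol. Between B3LYP-D3(BJ)/def2-SVP and ωB97M-V/def2-TZVP the two barriers move by +2.8 kcal/mol (the nitro member) and +2.7 kcal/mol (the (trimethylsilyl)methyl member); taken as the (trimethylsilyl)methyl member's barrier less the nitro member's, the gap is +2.4 kcal/mol at B3LYP-D3(BJ)/def2-SVP and +2.3 kcal/mol at ωB97M-V/def2-TZVP, a move of 0.1 kcal/mol. Across 367 counted pairs of 263 reactions in this class, 3.5 kcal/mol is the median size of a barrier's move and 0.3 kcal/mol that of a gap's; eight of ten gaps move by 1.5 kcal/mol or less; where the gap is called at B3LYP-D3(BJ)/def2-SVP, in 295 pairs, the order holds at ωB97M-V/def2-TZVP in 278, turns in none and is too close to call in 17; this pair is one of those counted. Where a further pair of the class comes in, what the gap is at B3LYP-D3(BJ)/def2-SVP serves as the estimate at ωB97M-V/def2-TZVP, and eight of ten stay within 1.5 kcal/mol of that; a single barrier is another matter: its median move, 3.5 kcal/mol, is at least twice the gap's, 0.3 kcal/mol; none of these numbers says how accurate either level is. With 0.1 kcal/mol, the move of this pair's gap lies within the allowance of 1.5 kcal/mol; the nitro member has the lower barrier at B3LYP-D3(BJ)/def2-SVP and at ωB97M-V/def2-TZVP alike: the order holds.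

How often such an estimate holds was counted on some computed cases of the class; for further cases it may hold less often.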